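Notes for later, on this one step: `N1(C(c2c(C1=O)cccc2F)=O)c1c(cc2OCC(=O)N(C[C:4]#[CH:2])c2c1)F.c1(ccc(cc1)F)C[N:9]=[N+:5]=[N-:7]>>Fc1c(cc2N(C[c:4]3[cH:2][n:9]([n:5][n:7]3)Cc3ccc(F)cc3)C(=O)COc2c1)N1C(c2c(cccc2C1=O)F)=O`.

On seeing these structures the forecaster thought the alkyne essentially unactivated. The forecaster was given the drawings, the bonds that change, the method and the questions, but no number. The forecaster reasoned that the methylene carbon would separate the alkyne from the lactam nitrogen, so the ring system, the amide group and the fluorines should exert only a mild inductive pull. It reasoned that the benzyl group would leave the azide a normal alkyl azide, with the para fluorine too remote to matter. The forecaster expected a barrier typical of simple alkyl azides with propargyl-type alkynes. It thought bending the azide and the alkyne away from linearity would be the main cost, and that early bonding would repay this only in part. The forecaster reasoned that the large aromatic fragments could stack and form contacts in the gas phase. It expected some of that stabilisation to be lost in the more constrained transition state, which should push the barrier up a little.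

The forecaster expected C2-N9 to be the shorter of the two forming bonds. It reasoned that N9 should be the more nucleophilic azide end, and that C2 should be open to attack. The forecaster thought the methylene substituent on C4 would hold back C4-N7, making it the longer one.

Now the calculation. The reaction is a cycloaddition of an azide to a terminal alkyne that gives the 1,4-triazole. In the reactants C2 is the terminal alkyne carbon and C4 the internal one, bonded to the methylene group on the lactam nitrogen. The azide chain runs N9, N5, N7, with the fluorobenzyl group on N9. C2-N9 forms and C4-N7 forms, and the triazole closes in the product.

Barriers count from the complex of both partners, in gas-phase electronic energy. Both geometries and energies come from OrbMol v2, which is a neural network potential. The potential was fitted to ωB97M-V/def2-TZVPD. A small network trained on related steps at the potential's target DFT level corrected both geometries and energies.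

First the height of the climb: the calculation yields a barrier that comes to 24.6 kcal/mol. The blind guess of 23.0 kcal/mol for the barrier was 1.6 kcal/mol too low. The step as a whole has a -68.9 kcal/mol reaction energy from one end of the path to the other. A single arrangement and conformer of the partners was followed, and a lower one may exist.

Next, the bonds at the transition state. GFN2-xTB supplied both the charges and the Wiberg bond orders. The two new bonds appear as C2-N9 with a bond order of 0.28 in the transition state and C4-N7 with a bond order of 0.25. The alkyne and azide bonds come next: C2-C4 with a bond order of 2.59, N9-N5 with a bond order of 1.48 and N5-N7 with a bond order of 2.10.

Now the forming bonds, one at a time. The computed geometry shows C2-N9 of length 2.08 Å at the transition state. The guess of 2.12 Å for C2-N9 ended up 0.04 Å too long. The other new bond comes out with a C4-N7 separation of 2.20 Å in the transition state. The forecast of 2.24 Å for C4-N7 proved 0.04 Å too long.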